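Groups first, read off the drawing of `CC(=O)c1ccc([C:1]2=[CH:7][C@@H:3]3O[C@H:6]2[CH:4]=[CH:9]3)cc1>>CC(=O)c1ccc([C:1]#[CH:7])cc1.o1[cH:3][cH:9][cH:4][cH:6]1`. As drawn, from left to right, this step is a retro-Diels-Alder loss of an alkyne from a 7-oxanorbornadiene to a furan. C1 carries the para-acetylphenyl group and bears no hydrogen; C7, its partner in a ring double bond, bears one hydrogen. The acetyl group sits on the benzene ring para to the bond to C1, so it stands on no reacting atom. C3 and C6 are the two bridgeheads: each bears one hydrogen and the unlabelled bridging oxygen, which links them. C4 and C9 each bear one hydrogen and share the other ring double bond, with C9 joined to C3 and C4 joined to C6.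

The reactant is a six-membered ring of carbon atoms bridged across by one oxygen atom, and that bridge divides the bicycle into two five-membered rings that share the oxygen. One of these holds the double bond with the aryl group, the other the double bond with hydrogens alone.

Two bonds break: C3-C7 and C6-C1, the single bonds that tie the C1-C7 unit to the bridgeheads. C1-C7 becomes a triple bond. C3-C9 and C4-C6 gain double-bond character, and C9-C4 drops to a single bond. No bond forms between atoms that were unbonded, and the oxygen keeps both its bonds to carbon.

One product is the terminal alkyne `[CH:7]#[C:1]c1ccc(C(C)=O)cc1`, with the aryl group on C1 and a hydrogen on C7. The other is furan, `[cH:4]1[cH:9][cH:3]o[cH:6]1`, whose ring is the five-membered ring of the reactant that held C4 and C9.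

Geometries from B3LYP-D3(BJ)/def2-SVP; on them electronic energies in the gas phase, barriers from the reactant at its lowest located minimum. Between B3LYP-D3(BJ)/def2-SVP and B3LYP-D3(BJ)/def2-TZVP this step's barrier moves by -1.6 kcal/mol: from 34.4 kcal/mol to 32.8 kcal/mol. The 193 steps of its class computed alike show -1.6 kcal/mol in the median for that change, eight of ten between -2.4 kcal/mol and -1.2 kcal/mol: this step lies inside that span. In eight of ten or more of these steps the class's median, added to the barrier at B3LYP-D3(BJ)/def2-SVP, gave the barrier at B3LYP-D3(BJ)/def2-TZVP to within 0.8 kcal/mol: on a next step of the class computed alike allow for that much. For this step too the sum came within the allowance: 32.8 kcal/mol, 0.0 kcal/mol from its barrier at B3LYP-D3(BJ)/def2-TZVP; taken as it is, the barrier at B3LYP-D3(BJ)/def2-SVP misses that at B3LYP-D3(BJ)/def2-TZVP by 1.6 kcal/mol; this step is itself among the 193 steps counted. With the geometries unchanged, a better level, ωB97M-V/def2-TZVP, gives this step a barrier of 42.0 kcal/mol.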